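Let us look at the two molecules before any energy comes in. The diene `Cl[C:7]1=[CH:1][CH:6]=[CH:3]C1` is a five-membered ring; chlorine sits on C7, at one terminus of the diene, and C3 at the other terminus carries only hydrogen. The alkene `COC(=O)[C:2](Cl)=[CH2:9]` has both of its groups on one carbon: C2 bears a chlorine and the methyl ester group, and C9 is a plain methylene end.

Which bonds have to change to reach `COC(=O)[C@@:2]1(Cl)[C@H:3]2C[C@:7](Cl)([CH:1]=[CH:6]2)[CH2:9]1`? Two bonds form: C7-C9 forms and C3-C2 forms. C1-C6 rises to a double bond. C7-C1 drops to a single bond, C6-C3 drops to a single bond, and C9-C2 drops to a single bond. You can read the pairing off the labels: the chlorinated C7 meets the methylene C9, and C3 meets the doubly substituted C2. At the saddle point the reacting atoms form a ring of six atoms, the diene is s-cis, and the approach is exo.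

The saddle point and the minima on both sides were optimised at B3LYP-D3(BJ)/def2-SVP; every other level is a single point on those geometries. How high is the barrier, and how does its value depend on the level that you name with it? You need a convention before you can ask that: barriers are counted from the separated molecules; unless something else is named they are given in electronic energy, in the gas phase, at B3LYP-D3(BJ)/def2-SVP.

Now the barriers, level by level: with the saddle point and the minima on both sides kept as optimised at B3LYP-D3(BJ)/def2-SVP, the barrier in electronic energy above the separated molecules in the gas phase comes to 6.5 kcal/mol at B3LYP-D3(BJ)/def2-SVP, 11.3 kcal/mol at B3LYP-D3(BJ)/def2-TZVP, 9.2 kcal/mol at M06-2X/6-31G(d), 4.0 kcal/mol at PBE0-D3(BJ)/def2-SVP, 11.4 kcal/mol at ωB97X-D/def2-SVP and 15.9 kcal/mol at ωB97X-D/def2-TZVP.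

What about the energy of the whole step? At the geometry's own level you find a -29.7 kcal/mol reaction energy in electronic energy between the separate, relaxed molecules of the two sides at B3LYP-D3(BJ)/def2-SVP in the gas phase. With the other basis set there is a -22.4 kcal/mol reaction energy in electronic energy between the separate, relaxed molecules of the two sides at B3LYP-D3(BJ)/def2-TZVP//B3LYP-D3(BJ)/def2-SVP in the gas phase. Next you have a -35.1 kcal/mol reaction energy in electronic energy between the separate, relaxed molecules of the two sides at M06-2X/6-31G(d)//B3LYP-D3(BJ)/def2-SVP in the gas phase. Then comes a -38.9 kcal/mol reaction energy in electronic energy between the separate, relaxed molecules of the two sides at PBE0-D3(BJ)/def2-SVP//B3LYP-D3(BJ)/def2-SVP in the gas phase. The remaining two levels yield a -35.4 kcal/mol reaction energy in electronic energy between the separate, relaxed molecules of the two sides at ωB97X-D/def2-SVP//B3LYP-D3(BJ)/def2-SVP in the gas phase and a -28.6 kcal/mol reaction energy in electronic energy between the separate, relaxed molecules of the two sides at ωB97X-D/def2-TZVP//B3LYP-D3(BJ)/def2-SVP in the gas phase.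

How does each barrier stand against that of the geometry's own level? Take the levels in the same order. In electronic energy in the gas phase, the change from B3LYP-D3(BJ)/def2-SVP to B3LYP-D3(BJ)/def2-TZVP//B3LYP-D3(BJ)/def2-SVP raises the barrier, counted from the separated molecules, by 4.8 kcal/mol. In electronic energy in the gas phase, the change from B3LYP-D3(BJ)/def2-SVP to M06-2X/6-31G(d)//B3LYP-D3(BJ)/def2-SVP raises the barrier, counted from the separated molecules, by 2.6 kcal/mol. In electronic energy in the gas phase, the change from B3LYP-D3(BJ)/def2-SVP to PBE0-D3(BJ)/def2-SVP//B3LYP-D3(BJ)/def2-SVP lowers the barrier, counted from the separated molecules, by 2.5 kcal/mol. In electronic energy in the gas phase, the change from B3LYP-D3(BJ)/def2-SVP to ωB97X-D/def2-SVP//B3LYP-D3(BJ)/def2-SVP raises the barrier, counted from the separated molecules, by 4.9 kcal/mol. In electronic energy in the gas phase, the change from B3LYP-D3(BJ)/def2-SVP to ωB97X-D/def2-TZVP//B3LYP-D3(BJ)/def2-SVP raises the barrier, counted from the separated molecules, by 9.3 kcal/mol.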